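What is the barrier of the step `[CH:7]#[N+:5][CH2-:3].CC(C)(C)O/[CH:1]=[CH:8]\C>>CC(C)(C)O[C@H:1]1[CH2:3][N:5]=[CH:7][C@H:8]1C`, and how many numbers can stand under that one word?

Two bonds have to be made, C7-C8 and C3-C1, and no atom leaves either molecule. C8-C1 drops to a single bond, and N5-C7 drops from a triple to a double bond. In the three-atom chain, C3 is the methylene end and C7 is the end with one hydrogen, with N5 between them. N5 carries the formal positive charge and C3 the formal negative charge. In the other molecule, C1 carries the tert-butoxy oxygen and C8 the methyl group. Each end of the chain therefore meets one alkene carbon: C3 goes to C1, and C7 goes to C8. The drawn product holds a five-membered ring with one nitrogen and no formal charges. As drawn, from left to right, this step is a 1,3-dipolar cycloaddition of a nitrile ylide to an alkene.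

Three questions stand open. How high does the saddle point lie above the two separated molecules? How far does that figure move when the same geometries are evaluated by other methods? And how far does it move when a continuum medium surrounds them?

For the first question, here the level is ωB97M-V/def2-TZVP//B3LYP-D3(BJ)/def2-SVP in the gas phase, energies are told in electronic energy and a barrier is measured from the separated molecules, save where something else is named. The calculation finds a 12.4 kcal/mol barrier above the separated molecules, in electronic energy at ωB97M-V/def2-TZVP//B3LYP-D3(BJ)/def2-SVP in the gas phase.

The second question leaves the geometries untouched. With the saddle point and the minima on both sides kept as optimised at B3LYP-D3(BJ)/def2-SVP, the barrier in electronic energy above the separated molecules in the gas phase comes to 9.6 kcal/mol at B3LYP-D3(BJ)/def2-SVP, 8.8 kcal/mol at PBE0-D3(BJ)/def2-SVP, 12.5 kcal/mol at ωB97X-D/6-311+G(d,p) and 12.4 kcal/mol at ωB97M-V/def2-TZVP. The method that produced the geometries serves as the reference for each comparison. Against that reference, in electronic energy in the gas phase, the change from B3LYP-D3(BJ)/def2-SVP to PBE0-D3(BJ)/def2-SVP//B3LYP-D3(BJ)/def2-SVP moves the barrier, counted from the separated molecules, by 0.8 kcal/mol: the two values count as about the same. For the next pairing, in electronic energy in the gas phase, the change from B3LYP-D3(BJ)/def2-SVP to ωB97X-D/6-311+G(d,p)//B3LYP-D3(BJ)/def2-SVP raises the barrier, counted from the separated molecules, by 2.9 kcal/mol.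

The third question concerns the surroundings, and four values answer it. With the first solvent, the barrier, counted from the separated molecules, rises by 3.2 kcal/mol on the way from the gas phase into a conductor-like polarizable continuum model of acetonitrile, at B3LYP-D3(BJ)/def2-SVP, in electronic energy. Then comes the other model of the same solvent, where the barrier, counted from the separated molecules, rises by 2.9 kcal/mol on the way from the gas phase into the SMD (solvation model based on density) continuum model of acetonitrile, at B3LYP-D3(BJ)/def2-SVP, in electronic energy. A second solvent comes next, where the barrier, counted from the separated molecules, rises by 1.7 kcal/mol on the way from the gas phase into a conductor-like polarizable continuum model of toluene, at B3LYP-D3(BJ)/def2-SVP, in electronic energy. Its other model closes the series, and there the barrier, counted from the separated molecules, rises by 1.4 kcal/mol on the way from the gas phase into the SMD (solvation model based on density) continuum model of toluene, at B3LYP-D3(BJ)/def2-SVP, in electronic energy.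

Last comes the destination of the path, the cyclic product. The step has a reaction energy of -69.5 kcal/mol between the minima at the two ends of the path, in electronic energy at ωB97M-V/def2-TZVP//B3LYP-D3(BJ)/def2-SVP in the gas phase. The step shows a reaction energy of -60.6 kcal/mol between the minima at the two ends of the path, in electronic energy at B3LYP-D3(BJ)/def2-SVP in the gas phase.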